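`CN(C)C(=O)[C@H]1C[C@@H:3]2[C:1](=O)[O:2][C@H:7]1[CH:6]=[CH:8]2`

A: The dimethylamide group sits on the ring carbon joined to C7, and a methylene links that carbon to C3. C3 carries the carbonyl carbon C1, C7 carries the ring oxygen O2, and the alkene carbons C6 and C8 form the other bridge between C7 and C3.

B: And the reaction as drawn?

A: Here it is: `CN(C)C(=O)[C@H]1C[C@@H:3]2[C:1](=O)[O:2][C@H:7]1[CH:6]=[CH:8]2>>O=[C:1]=[O:2].CN(C)C(=O)[C@H]1C[CH:3]=[CH:8][CH:6]=[CH:7]1`.

B: The step drawn here, read from left to right, is a retro-Diels-Alder loss of carbon dioxide from the bicyclic adduct of a 2-pyrone and an alkene.

A: C3-C1 breaks and C7-O2 breaks. C3-C8 rises to a double bond, C6-C7 rises to a double bond, C1-O2 rises to a double bond, and C8-C6 drops to a single bond.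

B: What would the amide do to the barrier?

A: The forecaster reasoned that a group on a saturated carbon would have no conjugation with the forming diene. It expected only a slight effect on the barrier.

B: And the driving force?

A: The forecaster argued that release of the bicyclic framework would help. It thought carbon dioxide exceptionally stable and expected the conjugated diene to add to the gain. It set the lost carbon-carbon and carbon-oxygen single bonds against this. It expected the electronic energy change to be downhill.

B: How high is the climb?

A: The level is ωB97M-V/def2-TZVP//B3LYP-D3(BJ)/def2-SVP in the gas phase and the energies are given in electronic energy, unless something else is named; a barrier is counted from the reactant at its lowest located minimum. The saddle point stands at a barrier of 39.8 kcal/mol in electronic energy above the reactant at its lowest located minimum at ωB97M-V/def2-TZVP//B3LYP-D3(BJ)/def2-SVP in the gas phase.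

B: And the forecast?

A: The blind forecast of 32.0 kcal/mol for the barrier in electronic energy above the reactant at its lowest located minimum at ωB97M-V/def2-TZVP//B3LYP-D3(BJ)/def2-SVP in the gas phase lies 7.8 kcal/mol under the calculated value.

B: Now add the terms one at a time.

A: The first term brings a barrier of 37.3 kcal/mol in electronic energy with zero-point energy above the reactant at its lowest located minimum at ωB97M-V/def2-TZVP//B3LYP-D3(BJ)/def2-SVP in the gas phase.

B: What is the enthalpy of activation?

A: It is the energy difference between the saddle point and the reactant once zero-point and thermal energy are included at constant pressure. This step has a barrier of 37.7 kcal/mol in enthalpy above the reactant at its lowest located minimum at ωB97M-V/def2-TZVP//B3LYP-D3(BJ)/def2-SVP in the gas phase.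

B: And the free energy?

A: The calculation gives a barrier of 36.4 kcal/mol in free energy (harmonic, 1 atm) above the reactant at its lowest located minimum at ωB97M-V/def2-TZVP//B3LYP-D3(BJ)/def2-SVP in the gas phase. A different treatment of the soft vibrations yields a barrier of 36.7 kcal/mol in free energy (low modes after Grimme, 1 atm) above the reactant at its lowest located minimum at ωB97M-V/def2-TZVP//B3LYP-D3(BJ)/def2-SVP in the gas phase.

B: What about the standard state?

A: Changing it gives a barrier of 36.7 kcal/mol in free energy (low modes after Grimme, 1 M) above the reactant at its lowest located minimum at ωB97M-V/def2-TZVP//B3LYP-D3(BJ)/def2-SVP in the gas phase. The harmonic treatment has a barrier of 36.4 kcal/mol in free energy (harmonic, 1 M) above the reactant at its lowest located minimum at ωB97M-V/def2-TZVP//B3LYP-D3(BJ)/def2-SVP in the gas phase.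

B: Does the path start from that lowest minimum?

A: The path has a minimum of its own at the reactant end. Counted from it, the saddle point stands at a barrier of 38.8 kcal/mol in electronic energy above the minimum at the reactant end of the path at ωB97M-V/def2-TZVP//B3LYP-D3(BJ)/def2-SVP in the gas phase.

B: Where does the step lead?

A: The path shows a -5.5 kcal/mol reaction energy in electronic energy between the minima at the two ends of the path at ωB97M-V/def2-TZVP//B3LYP-D3(BJ)/def2-SVP in the gas phase. Another level gives a -8.5 kcal/mol reaction energy in electronic energy between the minima at the two ends of the path at B3LYP-D3(BJ)/def2-SVP in the gas phase. The separate molecules show a -0.5 kcal/mol reaction energy in electronic energy between the separate, relaxed molecules of the two sides at ωB97M-V/def2-TZVP//B3LYP-D3(BJ)/def2-SVP in the gas phase. The blind forecast of -17.0 kcal/mol for the reaction energy in electronic energy between the separate, relaxed molecules of the two sides at ωB97M-V/def2-TZVP//B3LYP-D3(BJ)/def2-SVP in the gas phase lies 16.5 kcal/mol under the calculated value.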